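`[CH2:4]=[N+:1]=[N-:5].COC(=O)[C:7](OC(C)=O)=[CH2:3]`

Look first at what you can read off the drawings. Diazomethane, `[CH2:4]=[N+:1]=[N-:5]`, is the same in both reactions. Its carbon C4 and its end nitrogen N5 are the atoms that take up the new bonds. Its partner is an alkene with a bare methylene end, C3, and a substituted end, C7. Which groups sit on C7? An ester group in both partners, and then the one group that differs: acetoxy in `[CH2:3]=[C:7](OC(C)=O)C(=O)OC`, ethyl in `[CH2:3]=[C:7](CC)C(=O)OC`. The bond C4-C3 forms at the methylene end and N5-C7 forms at the substituted end, so the reacting atoms make a ring of five atoms at the transition state, with the carbonyl group of the methyl ester s-cis to the C3-C7 double bond in both members. The varied group therefore stands directly on an atom that gains a bond.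

What would you expect from the structures alone? Here the forecaster reasoned without any number. The forecaster thought the ethyl group would be a weak electron donor. It reasoned that this group would make C3 slightly less electrophilic and add an obstacle at C7. The forecaster expected the acetoxy oxygen to withdraw electrons strongly through the framework and to donate only weakly into the double bond. It reasoned that C3 would then be more electrophilic, and that C7 would tolerate charge better. The forecaster argued that the approach of N5 to C7 would meet less obstruction beside the acetoxy oxygen. The forecaster concluded that the acetoxy member would have the lower barrier, and it guessed a figure for the gap.

Energies are given in electronic energy at ωB97M-V/def2-TZVP//B3LYP-D3(BJ)/def2-SVP in the gas phase, unless something else is named, and a barrier is counted from the separated molecules. The blind forecast that the acetoxy member would have the lower barrier holds: the barrier in electronic energy above the separated molecules at ωB97M-V/def2-TZVP//B3LYP-D3(BJ)/def2-SVP in the gas phase for the ethyl member, 10.5 kcal/mol, is higher than that for the acetoxy member, 9.4 kcal/mol. What is the gap itself? The barrier in electronic energy above the separated molecules at ωB97M-V/def2-TZVP//B3LYP-D3(BJ)/def2-SVP in the gas phase of the acetoxy member lies 1.1 kcal/mol below that of the ethyl member. The blind forecast of 2.0 kcal/mol for the gap by which the acetoxy member would lie below the other, both barriers taken in electronic energy above the separated molecules at ωB97M-V/def2-TZVP//B3LYP-D3(BJ)/def2-SVP in the gas phase, came out 0.9 kcal/mol too large, which counts as a hit.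

Now go to the transition states. Begin at the atom that carries the varied group: how long is N5-C7? N5-C7 at the transition state of the acetoxy member, 2.55 Å, is longer than that bond at the transition state of the ethyl member, 2.47 Å. Then cross to the methylene end: how long is C4-C3? C4-C3 at the transition state of the ethyl member, 2.16 Å, is longer than that bond at the transition state of the acetoxy member, 2.11 Å. By bond order is meant the Wiberg bond order in the IAO basis, at B3LYP-D3(BJ)/def2-SVP. How far has each new bond come on that measure? The two members are about the same in the share of its change in bond order that C4-C3 has made and the share of its change in bond order that N5-C7 has made, all at the transition state. Keep to the acetoxy member for a moment. At the transition state of the acetoxy member, C4-C3 is further along than N5-C7. And where do the transition states stand on the path? The transition state is early in both members. Where does each step end? The reaction energy in electronic energy between the separate, relaxed molecules of the two sides at ωB97M-V/def2-TZVP//B3LYP-D3(BJ)/def2-SVP in the gas phase for the ethyl member, -38.0 kcal/mol, is higher than that for the acetoxy member, -39.9 kcal/mol. Take one more look at the barriers. The barrier in electronic energy above the separated molecules at B3LYP-D3(BJ)/def2-SVP in the gas phase for the acetoxy member, 5.0 kcal/mol, is lower than that for the ethyl member, 6.7 kcal/mol. Now, how does the barrier go with the N5-C7 distance at the transition state?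

In this pair the lower barrier in electronic energy above the separated molecules at ωB97M-V/def2-TZVP//B3LYP-D3(BJ)/def2-SVP in the gas phase goes with the longer N5-C7 distance at the transition state.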